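`C[C:6](=[S:1])[O:3][c:4]1cccc(-c2ccncc2)c1`

C6 carries a methyl group, a double bond to S1 and a single bond to O3. O3 is bound on its other side to C4, a carbon of a six-membered benzene ring, and S1 has C6 as its one neighbour. Both ring positions next to C4 bear hydrogen. Two ring positions along from C4, in the meta position, a pyridine ring is attached through the carbon opposite its nitrogen. The pyridine nitrogen carries nothing beyond its two ring neighbours. The molecule is neutral and carries no formal charges. With labels, the step is `C[C:6](=[S:1])[O:3][c:4]1cccc(-c2ccncc2)c1>>C[C:6]([S:1][c:4]1cccc(-c2ccncc2)c1)=[O:3]`.

As drawn, from left to right, this step is a 1,3 shift of an aryl group from oxygen to sulfur in O-aryl thiono compounds.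

O3 and S1 both sit on C6, and C4 passes from the one to the other. At C4, the C4-S1 bond forms and the C4-O3 bond breaks. At C6, O3-C6 rises to a double bond and C6-S1 drops to a single bond. New in the product `C[C:6](=[O:3])[S:1][c:4]1cccc(-c2ccncc2)c1` is the link from the ring through S1 to C6: C4 now bears S1, S1 bears C6, and C6 bears the methyl group and O3 as a carbonyl oxygen.

Both barriers are electronic energies in the gas phase, counted from the reactant at its lowest located minimum, on geometries from B3LYP-D3(BJ)/def2-SVP. The barrier of this step: 42.1 kcal/mol at B3LYP/def2-SVP; 41.8 kcal/mol at B3LYP-D3(BJ)/def2-SVP; the move, -0.3 kcal/mol. Computed alike, 253 steps of its class show a median move of -0.2 kcal/mol; the middle eight tenths reach from -0.5 kcal/mol to +0.3 kcal/mol: this step lies inside that span. A small median move, -0.2 kcal/mol: the allowance is what to mind; the class's median added to the barrier at B3LYP/def2-SVP estimates the barrier at B3LYP-D3(BJ)/def2-SVP for a next step computed alike, 0.5 kcal/mol being the allowance: for eight of ten or more of the counted steps the allowance was enough. The bare distance between this step's two barriers is 0.3 kcal/mol; the sum with the median, 41.9 kcal/mol, is 0.1 kcal/mol off, within the allowance. This step is itself among the 253 steps counted.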